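`C[SiH2:6][CH2:4][C@@H:5](c1c(F)c(F)c(F)c(F)c1F)[F:8]`

Which groups sit at the reacting atoms? The silicon atom Si6 carries a methyl group and two hydrogens, and it is bonded to the methylene carbon C4. The neighbouring carbon C5 carries one hydrogen, the fluorine F8 and a pentafluorophenyl ring. The reaction as drawn is `C[SiH2:6][CH2:4][C@@H:5](c1c(F)c(F)c(F)c(F)c1F)[F:8]>>C[SiH2:6][F:8].Fc1c(F)c(F)c([CH:5]=[CH2:4])c(F)c1F`.

As drawn, from left to right, this step is a four-centre beta-elimination of a 2-substituted ethylsilane.

Which bonds change? Si6-F8 forms, while Si6-C4 and C5-F8 break, and C4-C5 rises to a double bond.

What should this cost, and what should it release? The forecaster reasoned that the new silicon-fluorine bond would be much stronger than the silicon-carbon bond it replaces. It reasoned that the new carbon-carbon pi bond would largely compensate for the lost carbon-fluorine bond. Conjugation of the new double bond with the ring should add a little more. The forecaster concluded that the step would clearly release energy. The cost was expected to lie in stretching a strong carbon-fluorine bond before the silicon-fluorine contact would repay it. Small angles at silicon in the cyclic transition state should add to that cost.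

How high is the climb? The setting, unless another is named: electronic energy, ωB97M-V/def2-TZVP//B3LYP-D3(BJ)/def2-SVP, the gas phase, with a barrier measured from the reactant at its lowest located minimum. In that setting the calculation gives a 33.1 kcal/mol barrier above the reactant at its lowest located minimum, in electronic energy at ωB97M-V/def2-TZVP//B3LYP-D3(BJ)/def2-SVP in the gas phase. The blind forecast of 36.0 kcal/mol for the barrier in electronic energy above the reactant at its lowest located minimum at ωB97M-V/def2-TZVP//B3LYP-D3(BJ)/def2-SVP in the gas phase proved 2.9 kcal/mol too high.

What happens to this figure as the kind of energy changes? With the zero-point term the calculation arrives at a 31.4 kcal/mol barrier above the reactant at its lowest located minimum, in electronic energy with zero-point energy at ωB97M-V/def2-TZVP//B3LYP-D3(BJ)/def2-SVP in the gas phase. Enthalpy comes next, with a 31.4 kcal/mol barrier above the reactant at its lowest located minimum, in enthalpy at ωB97M-V/def2-TZVP//B3LYP-D3(BJ)/def2-SVP in the gas phase.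

The free energy of activation is the difference in free energy between the saddle point and the reactant, the quantity that governs how fast a step runs. The harmonic treatment yields a 31.3 kcal/mol barrier above the reactant at its lowest located minimum, in free energy (harmonic, 1 atm) at ωB97M-V/def2-TZVP//B3LYP-D3(BJ)/def2-SVP in the gas phase, and its other standard state yields a 31.3 kcal/mol barrier above the reactant at its lowest located minimum, in free energy (harmonic, 1 M) at ωB97M-V/def2-TZVP//B3LYP-D3(BJ)/def2-SVP in the gas phase. Treating the low modes after Grimme brings a 31.4 kcal/mol barrier above the reactant at its lowest located minimum, in free energy (low modes after Grimme, 1 atm) at ωB97M-V/def2-TZVP//B3LYP-D3(BJ)/def2-SVP in the gas phase, and its other standard state brings a 31.4 kcal/mol barrier above the reactant at its lowest located minimum, in free energy (low modes after Grimme, 1 M) at ωB97M-V/def2-TZVP//B3LYP-D3(BJ)/def2-SVP in the gas phase. How large is the correction at the level of the geometry? Going from electronic energy to free energy (harmonic, 1 atm) at B3LYP-D3(BJ)/def2-SVP in the gas phase lowers the barrier, counted from the reactant at its lowest located minimum, by 1.8 kcal/mol.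

From where is the climb counted? So far the count has started at the reactant in its lowest form. The minimum at the reactant end of the path is a starting point of its own, and from there the calculation has a 32.0 kcal/mol barrier above the minimum at the reactant end of the path, in electronic energy at ωB97M-V/def2-TZVP//B3LYP-D3(BJ)/def2-SVP in the gas phase.

Where does the step lead? The path has a reaction energy that comes to -22.4 kcal/mol between the minima at the two ends of the path, in electronic energy at ωB97M-V/def2-TZVP//B3LYP-D3(BJ)/def2-SVP in the gas phase. The geometry's functional gives a reaction energy that comes to -21.3 kcal/mol between the minima at the two ends of the path, in electronic energy at B3LYP-D3(BJ)/def2-SVP in the gas phase. The separated molecules have a reaction energy that comes to -16.5 kcal/mol between the separate, relaxed molecules of the two sides, in electronic energy at ωB97M-V/def2-TZVP//B3LYP-D3(BJ)/def2-SVP in the gas phase. The blind forecast of -20.0 kcal/mol for the reaction energy in electronic energy between the separate, relaxed molecules of the two sides at ωB97M-V/def2-TZVP//B3LYP-D3(BJ)/def2-SVP in the gas phase proved 3.5 kcal/mol too low.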